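`CNC/[C:9](C)=[NH+:8]\[O-:6]`

The ring in which the bonds change has three atoms: C9, N8 and O6. In the reactant `CNC/[C:9](C)=[NH+:8]\[O-:6]` they stand in a chain. C9 is drawn with a double bond to N8, N8 carries a hydrogen and a positive formal charge, and O6 hangs on N8 with a negative formal charge. C9 also bears a methyl group and the methylene group that leads on to the methylamino end of the molecule.

In the product `CNC[C:9]1(C)[O:6][NH:8]1` the same three atoms make a closed ring, and both formal charges are gone. What has to happen can be read from the two drawings. C9-O6 forms, and this is the only new bond. C9-N8 drops to a single bond. The methyl group, the methylene group and the amine chain are drawn the same on both sides.

Several things are open. Where on the path does the transition state lie? How long is C9-O6 there, and what bond order does it have? How high is the barrier? Do the bonds change in one go or in separate phases?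

To speak of how far a bond has come, a scale is needed: the bond orders are of Wiberg's kind, in the IAO basis. The energies need a convention as well: the level is B3LYP-D3(BJ)/def2-SVP in the gas phase and the energies are given in electronic energy, unless something else is named; a barrier is counted from the minimum at the reactant end of the path.

Take the place of the transition state as the opening question. According to the calculation, the transition state lies at 5% of the stretch of the path in which the bonds change. In terms of the bonds, judged by how far the bond changes have come, the transition state is early.

Now look at the molecule at that place, and above all at the gap between the oxygen and the carbon that it has to reach. In the computed path, at 5% of the stretch of the path in which the bonds change the electronic energy at B3LYP-D3(BJ)/def2-SVP in the gas phase is 55.6 kcal/mol above the minimum at the reactant end of the path, with C9-O6 at 2.02 Å (bond order 0.41).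

The next question is the manner of the change, given that three bonds of one small ring are involved. Along the path the bonds change in one stage. For the new bond alone there is a marker of its progress: C9-O6 reaches half of its change at 34% of the stretch of the path in which the bonds change.

Beyond the transition state, the thing to watch is still the distance from O6 to C9, and with it the energy of the closing ring. A point nearer the product end serves for this. There, at 79% of the stretch of the path in which the bonds change the electronic energy at B3LYP-D3(BJ)/def2-SVP in the gas phase is 31.5 kcal/mol above the minimum at the reactant end of the path, with C9-O6 at 1.61 Å (bond order 0.84).

What remains is the height of the barrier. For the ring closure of `CNC/C(C)=[NH+]\[O-]` to `CNCC1(C)NO1` the path's own level yields a barrier of 55.6 kcal/mol in electronic energy above the minimum at the reactant end of the path at B3LYP-D3(BJ)/def2-SVP in the gas phase. On the same geometries, the second level comes to a barrier of 51.6 kcal/mol in electronic energy above the minimum at the reactant end of the path at ωB97M-V/def2-TZVP//B3LYP-D3(BJ)/def2-SVP in the gas phase.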